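`C[S@:6](=[O:2])[C:1]1(C2CCC2)CC[CH2:3]1`

H3-O2 has to form, and H3-C3 and C1-S6 have to break, in `C[S@:6](=[O:2])[C:1]1(C2CCC2)CC[CH2:3]1>>C[S:6][OH:2].C1CC([C:1]2=[CH:3]CC2)C1`. As drawn, from left to right, this step is a sulfoxide syn elimination. Take nothing on trust except the drawing, and read that atom by atom. The reactant holds two four-membered rings. C1 is a member of one and carries the other as a cyclobutyl group. S6 carries a methyl group, O2 and C1. C3 is the ring neighbour of C1 and holds H3, one of its two hydrogens. On the right-hand side stands `[CH:3]1=[C:1](C2CCC2)CC1`, where C3-C1 rises to a double bond and the cyclobutyl group is still on C1. S6 ends up in `C[S:6][OH:2]`, with its methyl group, with O2, and with the former H3 on O2; S6-O2 drops to a single bond. So H3 must travel from carbon to oxygen, and S6 must part from C1. The drawing stops there; the energies and the share of each bond in the work have to come from the calculation.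

A footing for the numbers: unless something else is named, barriers are counted from the minimum at the reactant end of the path and given in electronic energy, in the gas phase, at B3LYP-D3(BJ)/def2-SVP. For the bonds, bond orders are Wiberg bond orders in the IAO basis. What lengths and bond orders do H3-O2, H3-C3 and C1-S6 have near the start? Once 2% of the stretch of the path in which the bonds change lies behind, the electronic energy at B3LYP-D3(BJ)/def2-SVP in the gas phase has come to 4.4 kcal/mol above the minimum at the reactant end of the path; H3-O2 measures 2.06 Å (bond order 0.04), H3-C3 measures 1.10 Å (0.91), C1-S6 measures 2.02 Å (0.74).

Now the doubts begin. Where does the transition state lie? The transition state is reached at 60% of the stretch of the path in which the bonds change. And how high does it stand? The calculation gives a 23.9 kcal/mol barrier at B3LYP-D3(BJ)/def2-SVP in the gas phase, in electronic energy, above the minimum at the reactant end of the path, and beside it stands a 37.0 kcal/mol barrier at ωB97M-V/def2-TZVP//B3LYP-D3(BJ)/def2-SVP in the gas phase, in electronic energy, above the minimum at the reactant end of the path. Judged by all three bonds, is this transition state early or late? Early or late is judged here by the bond orders: on average the three forming and breaking bonds have come 53% of their way at the transition state (early under 40%, late over 60%), which makes it central; the place on the way, in per cent of the stretch, is a second measure.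

H3 is the atom in transit, so its two bonds come next. Do H3-C3 and H3-O2 change one after the other, or together? Along the path H3-C3 and H3-O2 change together. Is either of the two in front at the transition state? H3-C3 and H3-O2 are about equally far along at the transition state. And what of C1-S6, the bond to sulfur? C1-S6 has made half of its change by 55% of the stretch of the path in which the bonds change. The path has a single stage.

One more check on the same atoms, beyond the saddle. How much is left of H3-C3 and C1-S6 there, and what has become of H3-O2? Once 75% of the stretch of the path in which the bonds change lies behind, the electronic energy at B3LYP-D3(BJ)/def2-SVP in the gas phase has come to 16.3 kcal/mol above the minimum at the reactant end of the path; H3-O2 measures 1.01 Å (bond order 0.73), H3-C3 measures 1.70 Å (0.13), C1-S6 measures 2.64 Å (0.13). From the point at 75% of that stretch the energy has 11.5 kcal/mol yet to fall to the minimum at the product end of the path. The step as a whole comes out with a reaction energy of 4.8 kcal/mol at B3LYP-D3(BJ)/def2-SVP in the gas phase, in electronic energy, between the minima at the two ends of the path. Oxidised sulfur needs a larger basis than def2-SVP. This step's reaction energy is better taken from ωB97M-V/def2-TZVP, which on the same geometries gives +14.0 kcal/mol.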